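`[CH2:2]=[S+:5][O-:6].C[C:7]#[C:8]C>>C[C:7]1=[C:8](C)[O:6][S:5][CH2:2]1`

`C[C:2](C)=[S+:5][O-:6].C[C:7]#[C:8]C>>C[C:2]1(C)[S:5][O:6][C:8](C)=[C:7]1C`

The two reactions drawn here belong to one class: read from left to right, each is a 1,3-dipolar cycloaddition of a sulfine (a thiocarbonyl oxide) to an alkyne.

The hydrogen member and the methyl member share their alkyne, a four-carbon chain with the triple bond C7-C8 in the middle and one methyl group on each of C7 and C8. They also share the reacting core of the sulfine: carbon C2 double-bonded to sulfur S5, which carries the positive charge, and S5 bonded to oxygen O6, which carries the negative charge. In both, two new bonds form: C2-C7 and O6-C8. C2-S5 drops to a single bond and C7-C8 drops to a double bond; no bond breaks outright. The one change sits on C2, an atom that gains a bond: the hydrogen member has two hydrogens there, the methyl member two methyl groups. Each product is a five-membered ring of C2, S5, O6, C8 and C7, with C7-C8 as its double bond.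

All barriers here are electronic energies from one level, B3LYP-D3(BJ)/def2-SVP; each structure is the one optimised in the gas phase, with the solvent model added by a single-point calculation; gaps of 1.0 kcal/mol or less are left uncalled; for either member a barrier is the height above the separated molecules.

In the gas phase the barrier is 13.4 kcal/mol for the hydrogen member and 16.4 kcal/mol for the methyl member: the hydrogen member has the lower barrier, by 3.0 kcal/mol.

The hydrogen member's barrier stands at 14.8 kcal/mol and the methyl member's at 18.2 kcal/mol in a conductor-like polarizable continuum model of toluene; between the two lies a gap of 3.4 kcal/mol, the hydrogen member being the lower.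

The change from the gas phase to the conductor-like model of toluene moves the hydrogen member's barrier by +1.4 kcal/mol and the methyl member's by +1.8 kcal/mol; with its sign, as the methyl member's barrier less the hydrogen member's, the gap reads +3.0 kcal/mol and then +3.4 kcal/mol: a move of 0.4 kcal/mol.

Across 562 counted pairs of 457 reactions in this class, a barrier's move has a median size of 1.6 kcal/mol, a gap's move one of 0.2 kcal/mol, and eight of ten gaps move by no more than 0.5 kcal/mol; of the 276 pairs whose gap is called in the gas phase, the order in the conductor-like model of toluene is the same in 243, the reverse in none and too close to call in 33; this pair is one of those counted.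

With a further pair of the class in view, the gap in the gas phase carries over to the conductor-like model of toluene as it is, within 0.5 kcal/mol in eight cases of ten; against a gap's 0.2 kcal/mol, a barrier's own median move is 1.6 kcal/mol: twice as much or more; these numbers leave aside how near the continuum model comes to the truth.

With 0.4 kcal/mol, the move of this pair's gap lies within the allowance of 0.5 kcal/mol; the pair's order holds: the hydrogen member has the lower barrier in the gas phase and in the conductor-like model of toluene.

How often such an estimate holds was counted on some computed cases of the class; for further cases it may hold less often.

Oxidised sulfur needs a larger basis than def2-SVP. B3LYP-D3(BJ)/def2-SVP puts the gas-phase barriers too low: on the same geometries ωB97M-V/def2-TZVP gives 23.3 kcal/mol for the hydrogen member and 26.0 kcal/mol for the methyl member.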